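How far along its path does the saddle point of this step lie, and does the step go with the others of its class?

Let us begin at the reactant end of the path, where no bond has started to change. The reaction as drawn is `C[N:8]1[C:10](=[O:4])[C:6](=[O:2])[CH:1]=[C:3]1c1ncco1>>C/[N:8]=[C:3](\c1ncco1)[CH:1]=[C:6]=[O:2].[C-:10]#[O+:4]`. As drawn, from left to right, this step is a loss of carbon monoxide from a pyrrole-2,3-dione to an imidoylketene.

Look at the reactant. It holds two five-membered rings, joined by one single bond. The ring that reacts is made of N8, C10, C6, C1 and C3, in that order, and C3 is bonded back to N8. N8 carries a methyl group and is bonded to C10 and C3. C10 is a carbonyl carbon with O4 on it, and it stands between N8 and C6. C6 is a second carbonyl carbon, with O2 on it. The two carbonyl groups therefore stand side by side in the ring, joined by C10-C6. C1 carries this ring's one hydrogen and is drawn double-bonded to C3. C3 carries the other ring, an oxazole, joined through the oxazole carbon that lies between its nitrogen and its oxygen.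

Now the changes. Two bonds break, and both belong to C10: N8-C10 breaks, and C10-C6 breaks. Nothing forms between atoms that were apart in the reactant. C10 keeps O4 alone, and the pair departs as carbon monoxide, drawn with a formal negative charge on carbon and a formal positive charge on oxygen. C10-O4 rises to a triple bond in the drawing.

What stays behind is an open chain. In it, N8-C3 rises to a double bond, so N8 becomes an imine nitrogen that still carries its methyl group. C1-C3 drops to a single bond. C6-C1 rises to a double bond. C6 keeps O2, and C1, C6 and O2 make up the ketene end of the imidoylketene, with the hydrogen still on C1. C3 stands between the imine nitrogen and C1 and still bears the oxazole, whose ring stays as drawn. One neutral molecule goes in, and two neutral molecules come out.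

A bond's progress is the share made of its change in Wiberg bond order from end to end of the path; the energies, electronic, in the gas phase, at B3LYP-D3(BJ)/def2-SVP, count from the minimum at the reactant end of the path. This step's barrier is 45.5 kcal/mol and its reaction energy +38.2 kcal/mol. At the saddle point N8-C10 measures 2.08 Å (bond order 0.32) and C10-C6 measures 2.31 Å (bond order 0.22). The 193 steps of its class, computed alike, have a median of 74% for how far the two breaking bonds have come at the saddle point, and eight of ten lie between 72% and 77%; here it is 74% on the mean: this step lies inside that span. Up to a reaction energy of +37.8 kcal/mol, their median, these steps make up the less uphill half, with saddle points at a median of 73%; the other half at 75%: in this class the bonds have come less far at the saddle points of the less uphill steps; this step is of the more uphill half. Beside two other classes computed alike, from the most downhill on, each with its median reaction energy and the median of how far the bonds have come at its saddle points: a 1,3-dipolar cycloaddition of a nitrile imine to a carbonyl group, 62 steps: -43.1 kcal/mol, 26%; a 1,3-dipolar cycloaddition of a nitrone to an imine, 70 steps: -11.9 kcal/mol, 44%; this step's class, 193 steps: +37.8 kcal/mol, 74%. In this step's class the bonds have come within 3 points of the class's median in eight of ten or more of the steps: so much to allow for on a next step of the class; less far the less uphill that next step is. On the same geometries the more reliable ωB97M-V/def2-TZVP gives this step a reaction energy of +29.1 kcal/mol. At ωB97M-V/def2-TZVP the median reaction energy for this step's class would be about +29 kcal/mol in place of +37.8 kcal/mol.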